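`CC(C)(C)O/[C:3]([CH:4]=[CH2:7])=[CH:10]/[CH:8]=[CH:5]\[CH3:2]>>CC(C)(C)O[C:3](=[CH:4]/[CH3:7])/[CH:10]=[CH:8]\[CH:5]=[CH2:2]`

`CO/[C:3]([CH:4]=[CH2:7])=[CH:10]/[CH:8]=[CH:5]\[CH3:2]>>CO[C:3](=[CH:4]/[CH3:7])/[CH:10]=[CH:8]\[CH:5]=[CH2:2]`

The pair shown is made of two reactions of a single class: from left to right as drawn, a [1,7]-sigmatropic hydrogen shift each time.

The single change between the two structures is the group on C3: a tert-butoxy group in the tert-butoxy member, a methoxy group in the methoxy member. On the left-hand side of each reaction stands a chain of seven carbon atoms, C2, C5, C8, C10, C3, C4 and C7. C2 is a methyl end bearing H2, and C7 is a methylene end. On the right-hand side, C7 is the methyl end bearing the former H2, and C2 is the methylene end. The right-hand side has the bond H2-C7, which forms, and lacks H2-C2, which breaks. C2-C5, C8-C10 and C3-C4 each rise to a double bond; C5-C8, C10-C3 and C4-C7 each drop to a single bond. On both sides of each reaction the changed group stands on C3 through its oxygen atom. C3 carries two of the bonds that change, C10-C3 and C3-C4, so the group sits on an atom whose bonds change. C7 lies two bonds from C3 through C4, and C2 lies four bonds from C3 through C10, C8 and C5.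

Gas phase and electronic energy are common to the four reaction energies; a difference of 1.0 kcal/mol or less is too close to call; above that, the lower reaction energy is the more negative or less positive one; a reaction energy is, for both members, the difference between the reactant and the product, each at its lowest located minimum, left-hand side subtracted from right-hand side; the four numbers rest on the structures optimised at B3LYP-D3(BJ)/def2-SVP. The tert-butoxy member has a reaction energy of 0.9 kcal/mol at B3LYP-D3(BJ)/def2-SVP, the methoxy member one of 2.1 kcal/mol: a difference of 1.2 kcal/mol, and the tert-butoxy member lies lower. The reaction energies at ωB97M-V/def2-TZVP are 1.0 kcal/mol (the tert-butoxy member) and 2.5 kcal/mol (the methoxy member): the tert-butoxy member is lower in reaction energy by 1.5 kcal/mol. Subtracting the tert-butoxy member's reaction energy from the methoxy member's gives the energy of a formal exchange: the methoxy member's reaction forwards, the tert-butoxy member's backwards. On going from B3LYP-D3(BJ)/def2-SVP to ωB97M-V/def2-TZVP the reaction energy of the tert-butoxy member shifts by +0.1 kcal/mol, the one of the methoxy member by +0.4 kcal/mol; the difference reads +1.2 kcal/mol at B3LYP-D3(BJ)/def2-SVP and +1.5 kcal/mol at ωB97M-V/def2-TZVP and so changes by 0.3 kcal/mol. The count for this class covers 164 pairs built from 66 reactions: this change of level shifts a reaction energy by 0.7 kcal/mol and the difference within a pair by 1.2 kcal/mol, median sizes; in eight pairs out of ten the difference changes by at most 2.3 kcal/mol; of 96 pairs with a lower member at B3LYP-D3(BJ)/def2-SVP, that member is still the lower at ωB97M-V/def2-TZVP in 80, the other one in none, and the call is too close in 16; this pair is part of that count. If the pair is a new one of this class, the difference at B3LYP-D3(BJ)/def2-SVP is kept as the estimate at ωB97M-V/def2-TZVP, with 2.3 kcal/mol either way covering eight cases out of ten; the lower member stays the lower in 80 of 96 pairs that can be ranked; in this class one reaction energy alone shifts no more than a difference changes: 0.7 kcal/mol against 1.2 kcal/mol in the median; the accuracy of either level is not what these counts test. This pair's own difference changes by 0.3 kcal/mol between the two settings, within the rule's 2.3 kcal/mol; at B3LYP-D3(BJ)/def2-SVP as at ωB97M-V/def2-TZVP, the lower reaction energy belongs to the tert-butoxy member.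

How often such an estimate holds was counted on some computed cases of the class; for further cases it may hold less often.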